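`C[O:9][CH2:6][C:8](C)(C)[NH:5]C`

A methoxy group sits on the methylene carbon C6, and right next to it C8 carries two methyl groups and a methylamino group: `C[O:9][CH2:6][C:8](C)(C)[NH:5]C>>C[O:9][C:8](C)(C)[CH2:6][NH:5]C`. A class here gathers steps in which the same bonds change; in this step a carbon-nitrogen bond forms, a carbon-oxygen bond forms, a carbon-nitrogen bond breaks and a carbon-oxygen bond breaks; its fellow members are steps that start from one molecule, from two public data sets, recomputed here. Membership goes by the changing bonds and by which of them share an atom, not by what else the molecule bears; the largest member has 10 non-hydrogen atoms. The reactant is an open-chain molecule with an ether and a secondary amine on neighbouring carbons. O9 links C6 to a methyl group; N5 links C8 to another methyl group and also bears one hydrogen. C6 carries two hydrogens and C8 carries none. Both ends of the step are neutral, with no formal charge drawn on any atom. The two heteroatoms swap carbons in one step: C6-O9 breaks, C8-N5 breaks, C6-N5 forms and C8-O9 forms. Each of these four bonds has O9 or N5 at one end and C6 or C8 at the other. At the saddle point the reacting atoms N5, C6, O9 and C8 form a ring of four atoms. The product is an isomer of the reactant, with the new bonds C6-N5 and C8-O9: the methylene C6 now bears the methylamino group, and C8 now bears the methoxy group beside its two methyl groups. Geometries from B3LYP-D3(BJ)/def2-SVP; on them electronic energies in the gas phase, barriers from the minimum at the reactant end of the path. At B3LYP/def2-SVP this step's barrier is 79.7 kcal/mol, at B3LYP-D3(BJ)/def2-SVP 79.1 kcal/mol: a move by -0.6 kcal/mol. Among the 107 steps of its class computed alike the median move is -0.2 kcal/mol; between -0.8 kcal/mol and +0.3 kcal/mol lie eight of ten: this step lies inside that span. The class's median move is small, -0.2 kcal/mol, so it is the allowance that counts; what carries over to a next step computed alike is the barrier at B3LYP/def2-SVP plus the class's median, with an allowance of 0.6 kcal/mol, as an estimate of the barrier at B3LYP-D3(BJ)/def2-SVP: of the steps counted, eight of ten or more bear that out. 0.6 kcal/mol is this step's miss with nothing added, 0.4 kcal/mol its miss with the median added (79.7 kcal/mol gives 79.5 kcal/mol, against 79.1 kcal/mol at B3LYP-D3(BJ)/def2-SVP); the second is within the allowance. This step belongs to the 107 steps counted.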